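`c1cc([C:8]([O:7][CH2:5][CH:1]=[CH2:3])=[CH2:9])co1`

C9-C3 forms and O7-C5 breaks: one carbon-carbon bond to make and one carbon-oxygen bond to cut, both in the same step. Around them, C8-O7 rises to a double bond, C9-C8 drops to a single bond, C5-C1 rises to a double bond and C1-C3 drops to a single bond. The whole change, atoms numbered, is `c1cc([C:8]([O:7][CH2:5][CH:1]=[CH2:3])=[CH2:9])co1>>c1cc([C:8](=[O:7])[CH2:9][CH2:3][CH:1]=[CH2:5])co1`.

The starting material is the ether `[CH2:3]=[CH:1][CH2:5][O:7][C:8](=[CH2:9])c1ccoc1`. O7 is its hinge, with C8 on one side and C5 on the other. C8 carries the furan ring and is double-bonded to C9, a bare methylene end. C5 is a methylene group attached to C1, a carbon with one hydrogen, and C1 is double-bonded to C3, a second methylene end. Read in a row, the atoms run C9, C8, O7, C5, C1, C3, and the reaction joins the two ends of that row. At the transition state these reacting atoms form a ring of six atoms, in a boat shape.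

The furan is a five-membered ring with one oxygen, and it joins C8 through a ring carbon that has no bond to that oxygen. It is the one substituent on the reacting atoms: C9, C5, C1 and C3 carry hydrogens alone.

Nothing enters or leaves, and the product `[CH2:5]=[CH:1][CH2:3][CH2:9][C:8](=[O:7])c1ccoc1` is an isomer of the ether. It is a ketone. The furan ring stays on C8, which is now the carbonyl carbon, with O7 as the carbonyl oxygen. C9 is now a methylene group next to the carbonyl, bonded to C3, another methylene group. C3 leads on to C1, and C1 is double-bonded to C5, which is now the methylene end of the chain. A four-carbon chain with a terminal double bond hangs from the carbonyl, opposite the furan.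

For this reaction's class there is a card, counted over 45 reactions that we computed ourselves; as drawn, each is a Claisen-type [3,3]-sigmatropic rearrangement of an allyl vinyl or allyl aryl ether, sulfide or amine, and each has a path that joins its two ends; all of them are computed here along the path that passes through a boat-shaped saddle point, and start from an allyl vinyl ether with at most one group, at position 2. The level is ωB97M-V/def2-TZVP//B3LYP-D3(BJ)/def2-SVP in the gas phase, the energies are electronic, and a barrier counts from the minimum at the reactant end of the path. Eight of ten barriers of the card lie between 26.7 kcal/mol and 35.8 kcal/mol; the median is 33.2 kcal/mol. How far such an estimate carries, the members show: left out in turn and given the median of the others, they are missed by 2.0 kcal/mol on the mean; for 62% of them the estimate lies within two kcal/mol. The card's estimate for this reaction, made without it, comes to 33.1 kcal/mol. The barrier from the calculation itself is 33.5 kcal/mol. This barrier lies inside the span in which eight of ten of the card's barriers lie. The estimate came out 0.4 kcal/mol too low, a miss smaller than the card's mean error of 2.0 kcal/mol. At the saddle point, C9-C3 measures 2.39 Å to 2.53 Å in eight of ten of the card's reactions, 2.40 Å by the card's estimate and 2.40 Å in the calculation; O7-C5 measures 1.92 Å to 1.97 Å in eight of ten of the card's reactions, 1.94 Å by the card's estimate and 1.94 Å in the calculation. Judged by how far the bond changes have come, the transition state is central.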